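A: How high is the barrier for this step?

B: Take the drawing first, a ruthenium dihydride beside an acetyl quinolone: `CCn1cc([C:6](C)=[O:5])c(=O)c2cc(F)c(N3CCCC3)cc21.[RuH2:4]<-1<-2(<-[C-]#[O+])<-[P](C(C)C)(C(C)C)CC[NH:3]2CC[P]1(C(C)C)C(C)C>>CCn1cc([C@@H:6](C)[O-:5])c(=O)c2cc(F)c(N3CCCC3)cc21.[RuH+:4]<-1<-2(<-[NH:3](CC[P]2(C(C)C)C(C)C)CC[P]1(C(C)C)C(C)C)<-[C-]#[O+]`

A: What happens in it?

B: What happens here is a hydride transfer from ruthenium to a carbonyl carbon, which gives an ion pair. In the drawing C6-H4 forms, and Ru4-H4 breaks. Behind both energies and geometries stands OrbMol v2, which is a neural network potential.

A: What sits on the metal?

B: The ligands on Ru4 at the start include carbon monoxide and an amine pincer with two diisopropylphosphino arms. In the drawing an arrow marks a bond for which the ligand gives both electrons. Ru4 also carries a second hydride beside H4, and N3 of the pincer carries H3.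

A: And the partner?

B: C6-O5 is the carbonyl of the acetyl group, which sits on the quinolone. That ring system also bears an ethyl group on its nitrogen, a fluorine and a pyrrolidine ring. At the start the two molecules form a single complex.

A: Was there a forecast?

B: The forecaster had the structures, the type of step, the method and a remark on the start, and no number. The forecaster judged H4 unusually hydridic, with the two opposed hydrides each weakening the other's bond to the metal and the electron-rich phosphino arms outweighing the pull of the carbon monoxide. It reasoned that H3 on the amine could reach O5 as the carbonyl approached, steadying the developing alkoxide and keeping the barrier low. It judged the ketone not especially electrophilic, as the ring nitrogen pushed density through the quinolone toward it, though the extended ring could take up charge. It also counted a little cost from the isopropyl groups during the approach. It reasoned that the tight contact recovered most of the cost of separating charge in the gas phase, and it expected a somewhat uphill step. From that it expected a somewhat late saddle, with C6-H4 well advanced and Ru4-H4 only a little stretched.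

A: What did the calculation find for the geometry?

B: No bond lengths are given for the start and the end, as too few were checked. C6-H4 is 1.61 Å at the top of the barrier. For C6-H4 in the transition state the forecast was 1.62 Å, 0.01 Å too long. Ru4-H4 is 1.76 Å at the top of the barrier. The forecast of 1.87 Å for Ru4-H4 at the saddle lay 0.11 Å too long. At the top of the barrier the angle Ru4-H4-C6 comes to 147°. O5···H3 is 2.03 Å at the top of the barrier. N3-H3 is 1.03 Å at the top of the barrier. At the top of the barrier the angle N3-H3-O5 comes to 147°. At the top of the barrier O5-C6 reads 1.26 Å. Ru4-N3 is 2.17 Å at the top of the barrier.

A: And the final form?

B: There C6 carries the former H4, O5, a methyl group and the quinolone. At the end H3 is still on N3 and holds O5, and the two ions lie together as a pair. At the end H4 still bridges to Ru4, although the drawing gives no bond.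

A: And the energies?

B: OrbMol v2 was fitted to ωB97M-V/def2-TZVPD; a small network taught at this level on similar steps corrected its electronic energies.

A: Counted from where?

B: The scale is gas-phase electronic energy, from the starting form. The computation finds a climb of 11.4 kcal/mol to the saddle point. The barrier is counted from one arrangement and conformer of the partners, and a lower one may exist. The guess of 10.0 kcal/mol for the barrier proved 1.4 kcal/mol too low. Counted from the start, the final form is 6.3 kcal/mol higher. On end minus start the forecaster gave 5.0 kcal/mol, which is 1.3 kcal/mol too low. Zero-point energy is left out of the electronic energies, while a hydrogen moves in this step.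

A: And the rest of the cycle?

B: The other steps of the cycle were not computed.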